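`CC(=O)N[C:7](COC/[CH:1]=[CH:3]/[CH:2]=[CH2:8])=[CH2:6]`

The bonds to be made are C8-C6 and C1-C7, and the reaction that makes them is `CC(=O)N[C:7](COC/[CH:1]=[CH:3]/[CH:2]=[CH2:8])=[CH2:6]>>CC(=O)N[C@:7]12COC[C@@H:1]1[CH:3]=[CH:2][CH2:8][CH2:6]2`. Alongside those two new bonds, C6-C7, C3-C1 and C8-C2 each drops to a single bond, and C2-C3 rises to a double bond. The step drawn here, read from left to right, is an intramolecular Diels-Alder reaction.

What do the new bonds build? Read along the drawn product, C1, C3, C2, C8, C6 and C7 close a six-membered ring of carbons. In the reactant, C7 and C1 are joined through a chain of a methylene, an oxygen and a methylene, so that chain and the new C1-C7 bond close a five-membered ring. The two rings share C1-C7, and C7 carries the nitrogen of the acetamide group.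

Where was the saddle point found, and what shape has it? The saddle point and the minima on both sides were optimised at B3LYP-D3(BJ)/def2-SVP. At that saddle point, the ring fusion is trans.

How high is the saddle point above the open-chain reactant? The setting, unless another is named: electronic energy, B3LYP-D3(BJ)/def2-SVP, the gas phase, with a barrier measured from the minimum at the reactant end of the path. The path from the open chain to the fused rings crosses a 20.8 kcal/mol barrier in electronic energy above the minimum at the reactant end of the path at B3LYP-D3(BJ)/def2-SVP in the gas phase.

What do other levels give for the same saddle point? One single point on these geometries gives a 17.8 kcal/mol barrier in electronic energy above the minimum at the reactant end of the path at PBE0-D3(BJ)/def2-SVP//B3LYP-D3(BJ)/def2-SVP in the gas phase. Another gives a 25.4 kcal/mol barrier in electronic energy above the minimum at the reactant end of the path at ωB97M-V/def2-TZVP//B3LYP-D3(BJ)/def2-SVP in the gas phase.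

And the energy of the whole step? The optimised minima have a reaction energy that comes to -28.5 kcal/mol in electronic energy between the minima at the two ends of the path at B3LYP-D3(BJ)/def2-SVP in the gas phase. The first single point returns a reaction energy that comes to -39.9 kcal/mol in electronic energy between the minima at the two ends of the path at PBE0-D3(BJ)/def2-SVP//B3LYP-D3(BJ)/def2-SVP in the gas phase. The second returns a reaction energy that comes to -34.4 kcal/mol in electronic energy between the minima at the two ends of the path at ωB97M-V/def2-TZVP//B3LYP-D3(BJ)/def2-SVP in the gas phase.

How far does each single point stand from the barrier at the geometry's own level? Taking them in the same order, from B3LYP-D3(BJ)/def2-SVP to PBE0-D3(BJ)/def2-SVP//B3LYP-D3(BJ)/def2-SVP the barrier, counted from the minimum at the reactant end of the path, falls by 3.0 kcal/mol; both barriers are in electronic energy in the gas phase. For the second single point, from B3LYP-D3(BJ)/def2-SVP to ωB97M-V/def2-TZVP//B3LYP-D3(BJ)/def2-SVP the barrier, counted from the minimum at the reactant end of the path, rises by 4.6 kcal/mol; both barriers are in electronic energy in the gas phase.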